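As drawn in `C[n:3]1[n:7][c:4](-c2ccc(C#N)cc2)[o:2][c:1]1=O>>C[N-:3][N+:7]#[C:4]c1ccc(C#N)cc1.O=[C:1]=[O:2]`, N3 carries a methyl group, C4 carries a phenyl ring with a cyano group in the para position, and C1 carries a carbonyl oxygen. The reactant is a neutral molecule built on a five-membered heterocycle, with two nitrogens, one oxygen and two carbons in the ring. Going round it, N3 is bonded to N7 and to C1, N7 is joined to C4 by a double bond, and O2 links C4 to C1. The aryl-bearing carbon C4 has N7 and O2 as its ring neighbours, and the carbonyl carbon C1 has N3 and O2. In the reaction two ring bonds are cut: C4-O2 breaks and N3-C1 breaks. The ring opens, and C1 leaves with both its oxygens as carbon dioxide, in which C1-O2 rises to a double bond. The other product is an open chain, neutral overall, and what is new in it is the triple bond C4-N7, drawn double in the reactant. N7 now bears a positive formal charge, and N3, with its bond to C1 gone, bears a negative one.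

47 reactions that we have computed ourselves make up a card (the numbers of one class's reactions, counted together) of this reaction's class: each is, as drawn, a loss of carbon dioxide from a 1,3,4-oxadiazol-2(3H)-one to a nitrile imine; these reactions all start from a 3-methyl-1,3,4-oxadiazol-2-one with an aryl or hetaryl group at position 5, a 3-ethyl-1,3,4-oxadiazol-2-one with an aryl or hetaryl group at position 5, or a 5-methyl-1,3,4-oxadiazol-2-one with an aryl or hetaryl group on nitrogen 3. The setting: electronic energy, ωB97M-V/def2-TZVP//B3LYP-D3(BJ)/def2-SVP, the gas phase; a barrier is measured from the minimum at the reactant end of the path. With 60.2 kcal/mol as their median, eight of ten of the card's barriers fall between 58.5 kcal/mol and 62.3 kcal/mol. The card's test on itself: each member is left out in turn and given the median of the others; the mean absolute error is 1.3 kcal/mol, and 79% of the estimates lie within two kcal/mol. For this reaction the estimate, the median of the other members, is 60.1 kcal/mol. This reaction's calculated barrier is 62.5 kcal/mol. That lies over the upper end of the span of the card's middle eight tenths. The estimate stands 2.4 kcal/mol too low, which is larger than the 1.3 kcal/mol that the card errs by on the mean. At the saddle point, for C4-O2 eight of ten of the card's reactions have 2.28 Å to 2.48 Å, the card estimates 2.46 Å, and the calculation gives 2.45 Å; for N3-C1 eight of ten of the card's reactions have 1.66 Å to 1.77 Å, the card estimates 1.68 Å, and the calculation gives 1.68 Å.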